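`CC[C@H:1]1[O:6][C:4](=O)[C:8]1(C)C`

In the reactant, C1 carries an ethyl group and one hydrogen, and C8 carries two methyl groups and no hydrogen: `CC[C@H:1]1[O:6][C:4](=O)[C:8]1(C)C>>CC[CH:1]=[C:8](C)C.O=[C:4]=[O:6]`. The step drawn here, read from left to right, is a loss of carbon dioxide from a beta-lactone ([2+2] cycloreversion to an alkene). The reactant, `CC[C@H:1]1[O:6][C:4](=O)[C:8]1(C)C`, is a four-membered ring made of C1, O6, C4 and C8, and C4 also holds a carbonyl oxygen. The drawing fixes the configuration at C1, the one stereocentre of the reactant. Two ring bonds break: C8-C4 and C1-O6. C8-C1 rises to a double bond, which gives the trisubstituted alkene `CCC=C(C)C`, and this alkene has no stereocentre. O6-C4 rises to a double bond, and C4 ends as the central carbon of `O=[C:4]=[O:6]`, bonded to O6 and to the carbonyl oxygen. A solvent model enters by single points alone, on the geometries optimised in the gas phase; each barrier stands above the reactant at its lowest located minimum; the barriers told here are electronic energies, all at B3LYP-D3(BJ)/def2-SVP. In the gas phase this step's barrier is 35.7 kcal/mol; in a conductor-like polarizable continuum model of toluene it is 34.2 kcal/mol; the shift with the change of medium is -1.5 kcal/mol. Taking the 172 counted steps of the class together, the shift of the barrier has -2.1 kcal/mol as its median and -3.5 kcal/mol to -0.3 kcal/mol as the span of eight in ten; this step, itself counted, lies within that span. For a further step that belongs to this class, the class's rule gives that step's barrier in the conductor-like model of toluene as the one in the gas phase less 2.1 kcal/mol, in most cases within 1.8 kcal/mol, the span's greatest distance from the median; the margin is on the shift alone, not on how true the continuum model is; more than half of the median shift is margin here (1.8 kcal/mol of 2.1 kcal/mol): the direction carries to a further step, the size much less so. Worked through for this step, 35.7 kcal/mol less 2.1 kcal/mol equals 33.6 kcal/mol; computed in the conductor-like model of toluene, the barrier is 34.2 kcal/mol; the gap, 0.6 kcal/mol, lies inside the margin; with nothing taken off the gap would be 1.5 kcal/mol.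

How often such an estimate holds was counted on some computed cases of the class; for further cases it may hold less often.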